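`N/[CH:2]=[C:6](\O)[C:1](=[O:5])[CH2:7]N`

Question: how does the aminomethyl carbon C7 travel from C1 to C2 in `N/[CH:2]=[C:6](\O)[C:1](=[O:5])[CH2:7]N`, and what does the move cost?

Start with what is drawn. C1 is a ketone carbon, double-bonded to O5 and joined on one side to the methylene carbon C7, which carries an amino group. On its other side C1 is joined to C6, which bears a hydroxyl group and is double-bonded to C2. C2 carries one hydrogen and an amino group. In the product `N[CH:2]([C:6](O)=[C:1]=[O:5])[CH2:7]N` the methylene carbon sits on C2. C7-C2 forms and C7-C1 breaks. C6-C2 drops to a single bond, and C1-C6 rises to a double bond, which leaves C1 doubly bonded to both C6 and O5. At the transition state four of the labelled atoms make a ring, and C1-O5, which changes in computed bond order though it is drawn double in both reactant and product, lies outside it.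

From the structures alone, the forecaster reasoned that a saturated carbon shifting across three carbons would lack a smooth cyclic route and would have to hang weakly between both ends. The forecaster thought the product's cumulated unit should be poorer in energy than the conjugated reactant, and it reasoned that both effects would push the saddle toward the product side and make the climb steep. The forecaster argued that C7-C1 should give way ahead of the closing of C7-C2, since C2 was thought to be too remote to take up C7 until C7 had mostly come loose. It expected the path to show two recognisable stages through one saddle.

Now the path itself. Two conventions are needed: energies are given in electronic energy at B3LYP-D3(BJ)/def2-SVP in the gas phase, unless something else is named, and a barrier is counted from the minimum at the reactant end of the path; and by bond order is meant the Wiberg bond order in the IAO basis.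

Look at the two bonds of C7 on the way up the reactant side: 26% into the stretch of the path in which the bonds change, the electronic energy at B3LYP-D3(BJ)/def2-SVP in the gas phase stands at 70.4 kcal/mol above the minimum at the reactant end of the path; C7-C2 is 2.32 Å long (bond order 0.09), C7-C1 is 1.91 Å long (0.69).

Where does the summit lie in this stretch? In the calculation, the transition state comes at 48% of the stretch of the path in which the bonds change. On the position of the saddle, the blind forecast that the transition state would be late does not hold: judged by how far the bond changes have come, the transition state is central.

Next, look at where each bond of C7 passes its midpoint: C7-C1 is half changed at 40% of the stretch of the path in which the bonds change, and C7-C2 is half changed at 56% of that stretch. As to the sequence, the blind forecast that C7-C1 would change before C7-C2 along the path has the numbers leaning in its favour: they put C7-C1 ahead, though not by enough on every measure for a firm call. The forecast that the path would run in two stages does not hold: the path runs in one stage.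

What remains is the product side, where the thing to inspect is the new attachment of C7 at C2 and the distance back to C1: 96% into the stretch of the path in which the bonds change, the electronic energy at B3LYP-D3(BJ)/def2-SVP in the gas phase stands at 51.0 kcal/mol above the minimum at the reactant end of the path; C7-C2 is 1.71 Å long (bond order 0.88), C7-C1 is 2.50 Å long (0.02).

How high is the summit? The path's own top corresponds to a barrier of 80.6 kcal/mol in electronic energy above the minimum at the reactant end of the path at B3LYP-D3(BJ)/def2-SVP in the gas phase. A single-point energy on the same geometries yields a barrier of 82.5 kcal/mol in electronic energy above the minimum at the reactant end of the path at ωB97M-V/def2-TZVP//B3LYP-D3(BJ)/def2-SVP in the gas phase. Concerning the height, the blind forecast of 52.0 kcal/mol for the barrier in electronic energy above the minimum at the reactant end of the path at B3LYP-D3(BJ)/def2-SVP in the gas phase was 28.6 kcal/mol too low.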